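`O=[C:9]=[CH:6]Cl.Fc1ccc([CH:5]=[O:4])cc1>>O=[C:9]1[C@@H:6](Cl)[C@H:5](c2ccc(F)cc2)[O:4]1`

`O=[C:9]=[CH:6]Br.Fc1ccc([CH:5]=[O:4])cc1>>O=[C:9]1[C@H:6](Br)[C@@H:5](c2ccc(F)cc2)[O:4]1`

The pair shown is made of two reactions of a single class: from left to right as drawn, a [2+2] cycloaddition of a ketene with a carbonyl compound to a beta-lactone each time.

One swap separates the two: the chlorine on C6 in the chloro member is a bromine on C6 in the bromo member. Left-hand side, both members: two separate molecules. One is the ketene, with C6 doubly bonded to C9 and C9 doubly bonded to an oxygen. The other is a benzaldehyde with fluorine on its ring, whose aldehyde group holds C5 and O4. Right-hand side, both members: one molecule, the beta-lactone, with a four-membered ring of O4, C5, C6 and C9. The bond changes are the same in the chloro member and the bromo member. C6-C5 forms and C9-O4 forms, and these two are the new bonds. C6-C9 drops to a single bond, and C5-O4 drops to a single bond. In the ring, C5 bears the fluorophenyl group and C6 bears the halogen. Where the halogen sits, on each side: directly on C6, an atom whose bonds change. On the left-hand side C6 is the ketene carbon bonded to C9; on the right-hand side C6 is a ring carbon bonded to both C9 and C5.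

Only the medium changes; the reaction energies stay electronic and at B3LYP-D3(BJ)/def2-SVP; in the solvent model no structure is relaxed again: reactants and products stand as optimised in the gas phase; which member has the lower, that is the more negative, reaction energy is said only for differences above 1.0 kcal/mol; one definition serves both members: right-hand side less left-hand side, taken between the separate, relaxed molecules of the two sides.

Taken in the gas phase, the reaction energy is -32.3 kcal/mol in the chloro member's case and -30.9 kcal/mol in the bromo member's; the chloro member's reaction energy is the lower of the two, by 1.4 kcal/mol.

In a conductor-like polarizable continuum model of toluene, -32.4 kcal/mol is computed as the reaction energy of the chloro member, -31.0 kcal/mol as that of the bromo member; the difference comes to 1.4 kcal/mol, and the lower value belongs to the chloro member.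

The difference, the bromo member's reaction energy less the chloro member's, is itself a reaction energy: that of a formal exchange, the bromo member's reaction run forwards and the chloro member's run backwards.

Putting the conductor-like model of toluene in place of the gas phase shifts the chloro member's reaction energy by -0.1 kcal/mol and the bromo member's by -0.1 kcal/mol; the difference is +1.4 kcal/mol both times: unchanged to the tenth.

The count for this class covers 461 pairs built from 357 reactions: signs aside, the median is 0.2 kcal/mol for a reaction energy's shift and 0.2 kcal/mol for a difference's change, and 0.4 kcal/mol bounds the change in eight pairs out of ten; ranking is possible in the gas phase for 393 pairs: in the conductor-like model of toluene the ranking comes out the same in 387, opposite in none, too close to call in 6; this pair is part of that count.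

Looking ahead to the next pair of this class, carry the difference in the gas phase over unchanged; eight times out of ten the difference in the conductor-like model of toluene lies within 0.4 kcal/mol of that; in 387 of the 393 ranked pairs the lower member stays the same; single reaction energies are shifted no more than differences in this class: 0.2 kcal/mol against 0.2 kcal/mol in the median; whether the continuum model is right in itself, these counts do not say.

In this pair the difference is the same to the tenth at both settings, within the rule's 0.4 kcal/mol; and the chloro member keeps the lower reaction energy from the gas phase to the conductor-like model of toluene.

How often such an estimate holds was counted on some computed cases of the class; for further cases it may hold less often.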